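The reaction as drawn, `O=[C:8]1[CH:1]=[C:2](c2ccoc2)[CH2:7]1>>O=[C:8]=[CH:1][C:2](c1ccoc1)=[CH2:7]`, puts a carbonyl oxygen on C8, a furan ring on C2, one hydrogen on C1 and two hydrogens on C7. The furan ring is bound through a carbon that is not adjacent to its own oxygen.

As drawn, from left to right, this step is an electrocyclic ring opening of a cyclobutenone to a vinylketene.

What is the molecule on the left? It is a four-membered carbon ring with a ketone carbonyl and one ring double bond. That double bond is C1-C2, and the carbonyl carbon C8 lies directly next to it. The methylene carbon C7 closes the ring between C2 and C8.

Which bond is gone on the right? C8-C7 breaks, and the ring with it. No pair of atoms that stands apart on the left is joined by a new bond on the right.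

Which bonds change their drawn order? C8-C1 rises to a double bond. C2-C7 rises to a double bond. C1-C2 drops to a single bond.

What is the molecule on the right? It is an open chain. C8 now has two double bonds, one to its oxygen and one to C1, and this makes up the ketene group. C7 is now a terminal methylene end, and the furan ring stands on C2, the inner carbon of the new alkene.

The class is one in which one molecule becomes another; geometries, harmonic frequencies and energies are all computed at B3LYP-D3(BJ)/def2-SVP in the gas phase; both reaction energies are taken between the reactant and the product, each at its lowest located minimum, the reactant side's energy being taken off the product side's.

For this step the calculation gives a reaction energy of 0.8 kcal/mol in electronic energy and of -0.3 kcal/mol with zero-point energy: its correction is -1.1 kcal/mol.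

The correction is a change in zero-point energy, the energy that every vibration keeps even at absolute zero: no molecule is gained or lost here, so the correction reflects stiffer or softer vibrations, not more or fewer of them.

Class aside, over 14,077 computed steps in which one molecule becomes another, none larger than 26 non-hydrogen atoms, the median correction is 0.0 kcal/mol, four in five from -0.9 kcal/mol to +1.8 kcal/mol; for a step whose class is not counted, that gives: the electronic reaction energy as it stands, margin 1.8 kcal/mol.

The 919 steps counted for this class have their median correction at -1.0 kcal/mol, and four in five of the corrections lie between -1.3 kcal/mol and -0.6 kcal/mol; this step's own correction lies inside that range.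

Knowing the class sharpens the estimate: take 1.0 kcal/mol off the electronic reaction energy of a further step to reach the one with zero-point energy, margin 0.4 kcal/mol (how far that range reaches from its median); what the margin covers is the correction's spread, not the error of a reaction energy.

This step by the coarser rule: 0.8 kcal/mol unchanged, against -0.3 kcal/mol from the calculation, a gap of 1.1 kcal/mol, inside that rule's margin of 1.8 kcal/mol.

With the class known, 0.8 kcal/mol less 1.0 kcal/mol comes to -0.2 kcal/mol, which leaves 0.1 kcal/mol to the computed -0.3 kcal/mol, inside the class's margin of 0.4 kcal/mol; of the two the class's rule lands nearer.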